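`[H]/[N:4]=[NH+:6]/[CH-:5]O.C[C:3](C)=[CH2:1]`

The bonds change inside a ring of five atoms: C1, C3, N4, N6 and C5. Three of them, N4, N6 and C5, come from `[H]/[N:4]=[NH+:6]/[CH-:5]O`, where N6 sits in the middle with a formal positive charge and C5, the carbon that bears the hydroxyl group, has a formal negative charge. The other two, C3 and C1, are the double-bonded carbons of `C[C:3](C)=[CH2:1]`; C3 holds both methyl groups and C1 is the methylene end.

The product `C[C:3]1(C)[NH:4][NH:6][CH:5](O)[CH2:1]1` is a saturated five-membered ring. Reading it against the two partners shows which links are new. C5-C1 forms, joining the hydroxyl-bearing carbon to the methylene end. C3-N4 forms, joining the dimethyl-substituted carbon to the terminal nitrogen. C3-C1 drops to a single bond, and so does N4-N6.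

Three questions are open. How high is the climb? Where along the path does the transition state lie? Do the two new bonds change together or one after the other?

Two conventions are needed to follow the path. On the energies: unless something else is named, an energy here is an electronic energy at B3LYP-D3(BJ)/def2-SVP in the gas phase, and a barrier is counted from the complex of the two partners. On the bonding measures: bond orders are Wiberg bond orders in the IAO basis and charges are IAO charges.

What is there to see at a point in the opening part of the stretch, in the two gaps that are to become bonds? The calculation finds that 25% into the stretch of the path in which the bonds change, the electronic energy at B3LYP-D3(BJ)/def2-SVP in the gas phase stands at 10.8 kcal/mol above the complex of the two partners; C5-C1 is 2.51 Å long (bond order 0.15), C3-N4 is 2.49 Å long (0.15).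

How high is the top of the path? The calculation gives an 11.9 kcal/mol barrier in electronic energy above the complex of the two partners at B3LYP-D3(BJ)/def2-SVP in the gas phase. On the same geometries a second treatment gives a 12.9 kcal/mol barrier in electronic energy above the complex of the two partners at ωB97M-V/def2-TZVP//B3LYP-D3(BJ)/def2-SVP in the gas phase.

Where does that top lie? According to the calculation, the transition state comes at 38% of the stretch of the path in which the bonds change. The lengths and bond orders of both contacts are worth reading there as well: 38% into the stretch of the path in which the bonds change, the electronic energy at B3LYP-D3(BJ)/def2-SVP in the gas phase stands at 11.9 kcal/mol above the complex of the two partners; C5-C1 is 2.35 Å long (bond order 0.27), C3-N4 is 2.33 Å long (0.27).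

How does this position rank? By the calculation, judged by how far the bond changes have come, the transition state is early.

Next comes the product end of the stretch, where the same two contacts and the energy can be read again. The calculation finds that 100% into the stretch of the path in which the bonds change, the electronic energy at B3LYP-D3(BJ)/def2-SVP in the gas phase stands at -31.9 kcal/mol above the complex of the two partners; C5-C1 is 1.65 Å long (bond order 0.93), C3-N4 is 1.60 Å long (0.91).

One question is left, the order of the two new bonds, one between two carbons and one between carbon and nitrogen. The calculation finds that along the path C5-C1 and C3-N4 change together.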